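Look at the two molecules as drawn before you think of any energy. The diene `[CH2:6]=[CH:8]/[CH:9]=[CH:5]/SC` carries a methylthio group on C5, one end of its four-carbon chain; the other end, C6, is a plain methylene. In the dienophile `[CH2:7]=[CH:2]C(=O)C(F)(F)F`, C2 bears the carbonyl group, which in turn holds the trifluoromethyl group, and C7 is a methylene end. What must happen? C6-C7 forms and C5-C2 forms. C8-C9 rises to a double bond, while C6-C8, C9-C5 and C7-C2 each drop to a single bond. The reacting atoms make a ring of six at the transition state, which is exo with the ketone s-cis, and the product is `CS[C@@H]1C=CCC[C@H]1C(=O)C(F)(F)F`.

How high would you place the climb from the structures alone? The forecaster reasoned that the sulfur lone pair pushes electron density through the diene. It reasoned that the carbonyl and the trifluoromethyl group make the alkene a strong acceptor. Such a pairing should keep the barrier down for a thermal cycloaddition, and the forecaster expected the exo arrangement and contact with the methylthio group to add a small penalty. For the reaction energy, the forecaster reasoned that two pi bonds are traded for two sigma bonds, and it expected a strongly exothermic step that gives a little back through what it mistook for cis neighbours on the ring; the methylthio and trifluoroacetyl groups are trans in the drawn product.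

Now a convention: barriers are counted from the separated molecules; unless something else is named they are given in electronic energy, in the gas phase, at ωB97M-V/def2-TZVP//B3LYP-D3(BJ)/def2-SVP. For this saddle point the calculation gives a barrier of 11.5 kcal/mol in electronic energy above the separated molecules at ωB97M-V/def2-TZVP//B3LYP-D3(BJ)/def2-SVP in the gas phase. On the barrier, the blind forecast of 13.0 kcal/mol for the barrier in electronic energy above the separated molecules at ωB97M-V/def2-TZVP//B3LYP-D3(BJ)/def2-SVP in the gas phase lies 1.5 kcal/mol over the calculated value and counts as a hit. The blind forecast of -40.0 kcal/mol for the reaction energy in electronic energy between the separate, relaxed molecules of the two sides at ωB97M-V/def2-TZVP//B3LYP-D3(BJ)/def2-SVP in the gas phase lies 5.5 kcal/mol over the calculated value.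

Is that the only number you can quote? Walk through the kinds of energy. With vibrations in their ground state you get a barrier of 13.5 kcal/mol in electronic energy with zero-point energy above the separated molecules at ωB97M-V/def2-TZVP//B3LYP-D3(BJ)/def2-SVP in the gas phase. Next comes a barrier of 12.7 kcal/mol in enthalpy above the separated molecules at ωB97M-V/def2-TZVP//B3LYP-D3(BJ)/def2-SVP in the gas phase. The free energy of activation is the difference in free energy between the saddle point and its starting point, the quantity that enters a rate expression. Here it appears as a barrier of 27.6 kcal/mol in free energy (harmonic, 1 atm) above the separated molecules at ωB97M-V/def2-TZVP//B3LYP-D3(BJ)/def2-SVP in the gas phase. Treat the low modes differently and you find a barrier of 28.1 kcal/mol in free energy (low modes after Grimme, 1 atm) above the separated molecules at ωB97M-V/def2-TZVP//B3LYP-D3(BJ)/def2-SVP in the gas phase; change the standard state as well and it is a barrier of 26.2 kcal/mol in free energy (low modes after Grimme, 1 M) above the separated molecules at ωB97M-V/def2-TZVP//B3LYP-D3(BJ)/def2-SVP in the gas phase.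

What do other levels say on the same geometries? Side by side, the barrier in electronic energy above the separated molecules in the gas phase, always with the saddle point and the minima on both sides as optimised at B3LYP-D3(BJ)/def2-SVP, comes to 1.6 kcal/mol at B3LYP-D3(BJ)/def2-SVP, 0.7 kcal/mol at B3LYP-D3(BJ)/6-31G(d), 9.9 kcal/mol at M06-2X/def2-TZVP, 3.9 kcal/mol at PBE0-D3(BJ)/def2-TZVP and 11.5 kcal/mol at ωB97M-V/def2-TZVP. And a solvent model? For acetonitrile, going from the gas phase to the SMD (solvation model based on density) continuum model of acetonitrile at B3LYP-D3(BJ)/def2-SVP, in electronic energy, moves the barrier, counted from the separated molecules, by 0.0 kcal/mol, which counts as about the same. For toluene, going from the gas phase to the SMD (solvation model based on density) continuum model of toluene at B3LYP-D3(BJ)/def2-SVP, in electronic energy, moves the barrier, counted from the separated molecules, by 0.1 kcal/mol, which counts as about the same.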